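`O[CH:7]=[CH2:9].C=[CH:8][NH:6]C`

A hydroxyl group sits on C7 and an amino nitrogen, N6, sits on C8 in the reaction `O[CH:7]=[CH2:9].C=[CH:8][NH:6]C>>C=[CH:8][CH:7](O)[CH2:9][NH:6]C`. A carbon-carbon bond forms, a carbon-nitrogen bond forms, a carbon-nitrogen bond breaks and a carbon-carbon double bond becomes a single bond: this step and the other members of its class, steps that start from two molecules, taken from a public data set and computed anew, share this pattern of bonds. The class takes in which changing bonds share an atom and leaves out all else in a structure; in size the members go up to 10 non-hydrogen atoms. One reactant, `[CH2:9]=[CH:7]O`, is an enol: C7 carries the hydroxyl group and one hydrogen and is double-bonded to C9, a methylene end with two hydrogens. The other reactant, `C=[CH:8][NH:6]C`, is an enamine: N6 carries a methyl group and one hydrogen and is joined to C8, and C8 carries one hydrogen and a double bond to an unlabelled terminal methylene carbon. N6-C8 breaks, which detaches the nitrogen from this vinyl group. The new bond C8-C7 joins the vinyl group to the carbon that bears the hydroxyl group. The new bond N6-C9 joins the nitrogen to the methylene end of the enol, and C7-C9 drops to a single bond. At the saddle point the reacting atoms form a ring of four atoms, C7 and C9 from the enol, N6 and C8 from the enamine. The product, `C=[CH:8][CH:7](O)[CH2:9][NH:6]C`, is an open-chain amino alcohol: C7 now bears the vinyl group beside its hydroxyl group, and N6 now bears C9 in place of C8. On geometries from B3LYP-D3(BJ)/def2-SVP throughout: electronic energies in the gas phase, with barriers from the separated molecules. +4.9 kcal/mol: by so much this step's barrier moves from B3LYP-D3(BJ)/def2-SVP, 60.8 kcal/mol, to ωB97M-V/def2-TZVP, 65.7 kcal/mol. In its class, 217 steps computed alike, the same change comes to +3.7 kcal/mol in the median and to between +2.1 kcal/mol and +5.5 kcal/mol in eight of ten: this step lies inside that span. For a next step computed alike expect the barrier at ωB97M-V/def2-TZVP within 1.8 kcal/mol of its barrier at B3LYP-D3(BJ)/def2-SVP plus the class's median: the sum lay that near in eight of ten or more of the steps counted. This step's own barriers, 60.8 kcal/mol at B3LYP-D3(BJ)/def2-SVP and 65.7 kcal/mol at ωB97M-V/def2-TZVP, differ by 4.9 kcal/mol; the sum with the median, 64.5 kcal/mol, is 1.2 kcal/mol off, within the allowance. This step is itself among the 217 steps counted.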